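Question: the diene `F/[CH:3]=[CH:1]/[CH:9]=[CH2:6]` and the dienophile `N#C/[CH:5]=[CH:7]\C#N` can combine along an exo or an endo path; how do the two computed barriers compare?

Start from the drawn structures. The diene is a chain of four carbon atoms, C3, C1, C9 and C6. C3 carries the fluorine, and C6 is an unsubstituted methylene end. The dienophile has one carbon-carbon double bond, C5-C7, and each of its two carbon atoms bears a cyano group, both on the same side of the double bond. Both paths change the same set of bonds. C6-C5 forms and C3-C7 forms, which closes a ring of six carbon atoms in the product. C9-C1 rises to a double bond. C6-C9 drops to a single bond, C1-C3 drops to a single bond, and C5-C7 drops to a single bond. The fork therefore lies in the relative configuration alone. The exo path goes to `N#C[C@H:7]1[C@H:3](F)[CH:1]=[CH:9][CH2:6][C@H:5]1C#N`, the endo path to `N#C[C@@H:7]1[C@H:3](F)[CH:1]=[CH:9][CH2:6][C@@H:5]1C#N`, and the two products differ in the configuration at C5 and C7 relative to the fluorine-bearing C3. In each transition state the reacting atoms form a ring of six atoms.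

What would one say from the structures alone? The forecaster reasoned that the cyano groups would interact with the pi system of the diene in the endo approach. It thought that thin, linear cyano groups should pay only a small penalty for that placement. The fluorine on C3 was expected to stay out of reach of the cyano groups in either approach, so it should not change the ordering. The forecaster argued that repulsion between the nitrogen lone pairs and the diene would offset part of the benefit. The forecaster expected that the endo path would have the lower barrier, by a small margin.

For the energies that now come in, the level is ωB97M-V/def2-TZVP//B3LYP-D3(BJ)/def2-SVP in the gas phase and the energies are given in electronic energy, unless something else is named; a barrier is counted from the separated molecules. On the two barriers, the blind forecast that the endo path would have the lower barrier does not hold: the barrier in electronic energy above the separated molecules at ωB97M-V/def2-TZVP//B3LYP-D3(BJ)/def2-SVP in the gas phase on the exo path, 17.9 kcal/mol, and that on the endo path, 17.7 kcal/mol, are about the same.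

As for the gap itself, the barrier in electronic energy above the separated molecules at ωB97M-V/def2-TZVP//B3LYP-D3(BJ)/def2-SVP in the gas phase of the endo path and that of the exo path lie 0.2 kcal/mol apart, which counts as about the same. At the level of the geometries, the barrier in electronic energy above the separated molecules at B3LYP-D3(BJ)/def2-SVP in the gas phase on the exo path, 12.0 kcal/mol, and that on the endo path, 11.9 kcal/mol, are about the same.

Next, the transition states themselves. For the terms used, by bond order is meant the Wiberg bond order in the IAO basis, by charge the IAO charge, at B3LYP-D3(BJ)/def2-SVP. Regarding position along the path, the transition state is early in both paths. Side by side, the two paths are about the same in the mean share of their change in bond order that the two forming bonds have made, the charge on C6, the charge on C3, the charge on C5, the charge on C7 and the synchronicity, all at the transition state.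

The product side is where the calculation separates the two paths: the reaction energy in electronic energy between the separate, relaxed molecules of the two sides at ωB97M-V/def2-TZVP//B3LYP-D3(BJ)/def2-SVP in the gas phase on the exo path, -49.4 kcal/mol, is lower than that on the endo path, -47.4 kcal/mol.

For the question as asked, which concerns barriers, the endo path and the exo path lie too close to name a winner.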